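In `CN(C)C(=O)[C@H:8]1[CH2:5][N:9](C)[C:2]1=O>>CN(C)C(=O)[CH:8]=[CH2:5].C[N:9]=[C:2]=O` the bonds that have to break are C8-C2 and C5-N9. Nothing has to be joined that is unjoined in the reactant: C8-C5 rises to a double bond, and N9-C2 rises to a double bond. The reactant `CN(C)C(=O)[C@H:8]1[CH2:5][N:9](C)[C:2]1=O` is a four-membered lactam whose ring runs from C2 to C8, on to C5, on to N9 and back to C2. C2 is the lactam carbonyl carbon, N9 is the amide nitrogen with its methyl group, C5 is a methylene, and C8 is a ring methine that bears the dimethylamide group and is the one stereocentre. The two bonds that break lie opposite each other in the ring, so the ring comes apart into two pairs of atoms. The pair C8 and C5 leaves as the alkene of the acrylamide `[CH2:5]=[CH:8]C(=O)N(C)C`, where the dimethylamide group is still on C8 and C5 is the terminal methylene. The pair N9 and C2 leaves as methyl isocyanate `C[N:9]=[C:2]=O`, in which C2 keeps its oxygen and N9 keeps its methyl group. No hydrogen moves in the step as drawn, and one reactant gives two products. The saddle point between these ends of the path has the dimethylamide carbonyl group s-cis to the forming C8-C5 double bond. How high does it stand?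

No structure was relaxed in a solvent: each number there rests on single points at the gas-phase geometries and is set against the gas phase; energies are electronic, at B3LYP-D3(BJ)/def2-SVP, the barrier counted from the minimum at the reactant end of the path; 0.5 kcal/mol or less counts as about the same. The calculation gives the fragmentation a barrier of 56.5 kcal/mol in the gas phase. The conductor-like model raises the barrier by 1.1 kcal/mol in acetonitrile and raises it by 0.6 kcal/mol in toluene. SMD raises the barrier by 1.6 kcal/mol in acetonitrile and raises it by 1.4 kcal/mol in toluene. Between the conductor-like model and SMD the barrier differs most for toluene: by 0.8 kcal/mol, SMD's being the higher. C8 is an alkene carbon in the acrylamide as drawn, so the stereocentre of the lactam is gone in the product. By charge is meant the IAO charge. The labelled atoms are C8, C5, N9 and C2, the ring atoms of the reactant as drawn, and the bonds that change at them are C8-C2 and C5-N9, which break, and C8-C5 and N9-C2, which rise to double bonds. At the transition state the labelled atoms bear 0.30 e more charge, signs aside, than at the reactant end of the path. Of every 100 steps computed alike whose labelled atoms bear over 0.10 e more charge, signs aside, at the transition state, acetonitrile in the conductor-like model lowers the barrier in 71, leaves it about the same in 20 and raises it in 9: this step is one of the 9 with the higher barrier; in SMD acetonitrile raises this step's barrier.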